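`[Cl:9][C:7][Cl:8].CC[C:4]#[C:3]c1cc(F)cc(F)c1`

Which bonds are new when C7 meets the triple bond of this alkyne, and what stands at each reacting atom?

As drawn, an ethyl group sits on C4, a phenyl ring with fluorine atoms at both meta positions sits on C3, and two chlorine atoms, Cl8 and Cl9, sit on C7: `[Cl:9][C:7][Cl:8].CC[C:4]#[C:3]c1cc(F)cc(F)c1>>CC[C:4]1=[C:3](c2cc(F)cc(F)c2)[C@:7]1([Cl:9])[Cl:8]`.

The step drawn here, read from left to right, is an addition of a singlet carbene to an alkyne (a cyclopropene forms).

The left side holds two molecules. One, `[Cl:9][C:7][Cl:8]`, is dichlorocarbene: C7 is bonded to Cl8 and Cl9, has no further bond and bears no formal charge. The other, `CC[C:4]#[C:3]c1cc(F)cc(F)c1`, is an alkyne with a carbon substituent at each end of its C4-C3 triple bond and no hydrogen on either alkyne carbon. The ethyl group joins C4 through its methylene carbon, and the aromatic ring joins C3 through the ring carbon that lies meta to both fluorines. The right side holds one molecule, `CC[C:4]1=[C:3](c2cc(F)cc(F)c2)[C:7]1([Cl:9])[Cl:8]`, a cyclopropene that contains every atom of the two on the left, with no by-product drawn. Its three-membered ring consists of C3, C4 and C7. Two bonds are new: C7-C4 forms and C7-C3 forms, and both start from the same carbon. No bond is drawn as broken, and no atom leaves. C4-C3 is drawn triple on the left and double on the right, where it lies in the ring. C7 has four bonds on the product side, two to chlorine and two to ring carbons, and it is the one ring atom outside the double bond. C3 and C4 each have three neighbours there, and the substituents on these two carbons are unlike.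

The comparison is of electronic energies in the gas phase; reaction energies are differences between the separate, relaxed molecules of the two sides; only the level of the energy changes: the geometries are those of B3LYP-D3(BJ)/def2-SVP.

For this step the calculation gives a reaction energy of -74.7 kcal/mol at B3LYP-D3(BJ)/def2-SVP and of -67.0 kcal/mol at B3LYP-D3(BJ)/def2-TZVP: the reaction energy shifts by +7.7 kcal/mol.

Over 239 counted steps of this class, the same change of level shifts the reaction energy by +8.1 kcal/mol in the median, by +6.8 kcal/mol to +9.2 kcal/mol in eight of ten; among those counted, this step lies inside that span.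

On a further step of the class, its reaction energy at B3LYP-D3(BJ)/def2-SVP plus 8.1 kcal/mol stands for the one at B3LYP-D3(BJ)/def2-TZVP; the margin is 1.3 kcal/mol, that span's farthest reach from its median; that margin is on the change of level alone.

Applied to this step, the rule turns -74.7 kcal/mol into -66.6 kcal/mol (plus 8.1 kcal/mol); at B3LYP-D3(BJ)/def2-TZVP the calculation gives -67.0 kcal/mol; 0.4 kcal/mol apart, inside the margin.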